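I start from the drawing: `COC(=O)C[C:1]#[N+:4][S-:7].C[Se][CH:2]=[CH2:5]>>COC(=O)C[C:1]1=[N:4][S:7][CH2:5][C@H:2]1[Se]C`. The forecaster thought at once of a linear dipole closing onto a carbon-carbon double bond. The step drawn here, read from left to right, is a 1,3-dipolar cycloaddition of a nitrile sulfide to an alkene. Partner A is `COC(=O)C[C:1]#[N+:4][S-:7]`, which bears C1, N4 and S7, and partner B is `[CH2:5]=[CH:2][Se]C`, which bears C2 and C5.

I read the structures before anything else. C1 and N4 are joined by a triple bond. N4 carries a formal positive charge and S7 a formal negative one. S7 is bonded to N4 alone. C1 also carries a methylene bonded to the ester group. C2 and C5 are joined by a double bond, C2 carries the methylseleno group, and C5 is the bare methylene end. Two bonds form, C1-C2 and S7-C5. C1-N4 drops to a double bond. C2-C5 drops to a single bond. The new ring runs through C1, N4, S7, C5 and C2. The product `COC(=O)C[C:1]1=[N:4][S:7][CH2:5][C@H:2]1[Se]C` holds a five-membered ring. The ester group and the methylseleno group both stay in place as substituents on that ring. C2 becomes a stereocentre as drawn. That much I can commit to from the drawing alone.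

Now the forecaster's line of thought, step by step. The forecaster reasoned that a sulfur-carbon single bond should be intrinsically longer than a carbon-carbon one. It expected the two partial bonds to end up at similar distances, with S7-C5 slightly longer. It pictured both new bonds as still long at the transition state. The forecaster judged that the reaction should be strongly exergonic. It concluded that the transition state would be early. The forecaster thought that a nitrile sulfide would be a reactive dipole. It argued that the selenium group would activate the alkene. It inferred that the barrier should be easy to climb.

I turn to the calculation and take one question at a time. What kind of point is the saddle? It carries a single imaginary frequency of 365i cm-1. The path has a single stage.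

Next, the carbon end of the new ring. The optimised structure has a C1-C2 distance of 2.27 Å at the transition state. The forecast of 2.35 Å for C1-C2 is 0.08 Å longer than the calculated value and counts as a hit. On the product side I read a C1-C2 distance of 1.51 Å at the product end of the path.

Now the sulfur end. The saddle point places the two atoms with an S7-C5 distance of 2.72 Å at the transition state. The forecast of 2.40 Å for S7-C5 is 0.32 Å shorter than the calculated value. On the product side I read an S7-C5 distance of 1.85 Å at the product end of the path.

I want to see the motion across the saddle as well. Of the stretching of the two forming bonds in the imaginary mode, C1-C2 makes up 77%, and of the stretching of the two forming bonds in the imaginary mode, S7-C5 makes up 23%.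

Distances alone give me no common scale for two kinds of bond, so I switch to another yardstick. By bond order is meant the Wiberg bond order in the IAO basis, by charge the IAO charge, at B3LYP-D3(BJ)/def2-SVP. The forming bonds show C1-C2 with a bond order of 0.27 at the transition state and S7-C5 with a bond order of 0.28. The two old multiple bonds show C1-N4 with a bond order of 2.20 and C2-C5 with a bond order of 1.66. How far along is each new bond? C1-C2 stands at 27% of its change in bond order, and S7-C5 stands at 28% of its change in bond order. On average the two forming bonds stand at 28% of their change in bond order. S7-C5 and C1-C2 are about equally far along at the transition state, with a synchronicity of 0.98 at the transition state. As for where the saddle sits on the path, the blind forecast that the transition state would be early holds: this is an early transition state.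

Now I follow the electrons. On S7 I read a charge of -0.13 e on S7 at the reactant end of the path, then a charge of 0.01 e on S7 at the transition state. On C5 I read a charge of -0.32 e on C5 at the reactant end of the path, then a charge of -0.27 e on C5 at the transition state. Between the partners, partner A has given up 0.03 e of charge at the transition state, and partner B has taken up 0.03 e of charge at the transition state. The frontier orbitals come next. The gap from the HOMO of partner B to the LUMO of partner A at B3LYP-D3(BJ)/def2-SVP, 5.1 eV, is smaller than the gap from the HOMO of partner A to the LUMO of partner B at B3LYP-D3(BJ)/def2-SVP, 6.0 eV.

Only now do I ask what the step costs. Energies are given in free energy (harmonic, 1 M) at ωB97M-V/def2-TZVP//B3LYP-D3(BJ)/def2-SVP in the gas phase, unless something else is named, and a barrier is counted from the complex of the two partners. Across the whole path I get a reaction energy of -39.7 kcal/mol in free energy (harmonic, 1 M) between the minima at the two ends of the path at ωB97M-V/def2-TZVP//B3LYP-D3(BJ)/def2-SVP in the gas phase.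

What does it cost to bend each partner into its shape at the saddle? The electronic distortion energy of partner A at B3LYP-D3(BJ)/def2-SVP in the gas phase, 14.6 kcal/mol, is larger than that of partner B, 8.3 kcal/mol. What comes back from their contact? The calculation gives an electronic interaction energy of -20.9 kcal/mol between the two distorted partners at the transition state at B3LYP-D3(BJ)/def2-SVP in the gas phase.

One number remains: how high is the climb? On the geometries optimised at B3LYP-D3(BJ)/def2-SVP, the saddle point's and those of the minima on both sides, the barrier in free energy (harmonic, 1 M) above the complex of the two partners in the gas phase comes to 15.7 kcal/mol at B3LYP-D3(BJ)/def2-SVP, 18.8 kcal/mol at M06-2X/6-31G(d), 15.5 kcal/mol at PBE0-D3(BJ)/def2-TZVP, 19.2 kcal/mol at ωB97X-D/def2-SVP and 18.8 kcal/mol at ωB97M-V/def2-TZVP. The blind forecast of 14.0 kcal/mol for the barrier in free energy (harmonic, 1 M) above the complex of the two partners at ωB97M-V/def2-TZVP//B3LYP-D3(BJ)/def2-SVP in the gas phase lies 4.8 kcal/mol under the calculated value.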